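The bonds to be made and broken between labelled atoms are read off `CCC[C:8]#[N+:4][N-:6]/[C:2](OC)=[N:3]/C>>CCC[c:8]1[n:4][n:6][c:2](OC)[n:3]1C`. As drawn, from left to right, this step is a ring closure of an N-imidoyl nitrile imine to a 4H-1,2,4-triazole. C8-N3 is the one bond to be made; the remaining changes in the drawing are changes of bond order. In the reactant, an open chain runs from C8 through N4 and N6 to C2 and on to N3. C8 carries the propyl group and stands in a triple bond to N4, which bears a positive formal charge. N6 bears a negative formal charge and a single bond to C2. C2 carries the methoxy group and a double bond to N3, and N3 carries the methyl group. As the new bond closes the ring, C8-N4 drops from a triple to a double bond, N6-C2 rises to a double bond, and C2-N3 drops to a single bond. The product holds a new five-membered ring, uncharged as drawn, in which N3 bears C8, C2 and its methyl group. Both barriers count from the reactant at its lowest located minimum, at B3LYP-D3(BJ)/def2-SVP in the gas phase, with geometries and harmonic frequencies of that level; in this class one molecule passes through the saddle point. A barrier with zero-point energy is the electronic barrier plus the change in the energy that vibrations retain at absolute zero. This step's correction, -0.6 kcal/mol, is the barrier with zero-point energy, 6.3 kcal/mol, less the electronic barrier, 6.9 kcal/mol. Four in five corrections among 65 counted steps of this class fall between -0.6 kcal/mol and -0.4 kcal/mol; the median is -0.5 kcal/mol; the step told here lies at the lower end of that range. Expect a further step's barrier with zero-point energy to be its electronic barrier less 0.5 kcal/mol, with a margin of 0.1 kcal/mol, as in at least four of five counted steps of the class. For this step the median correction gives 6.4 kcal/mol, the computed barrier 6.3 kcal/mol: a gap of 0.1 kcal/mol, inside the margin.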